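Faced with `CC[C:6]#[N+:1][CH2-:3].Cl[C:8]#[CH:5]>>CC[C:6]1=[N:1][CH2:3][CH:5]=[C:8]1Cl`, the forecaster pictured a very reactive dipole meeting a chlorinated triple bond.

The step drawn here, read from left to right, is a 1,3-dipolar cycloaddition of a nitrile ylide to an alkyne.

What do the drawn structures require? Partner A is `[CH2-:3][N+:1]#[C:6]CC`, which bears N1, C3 and C6, and partner B is `[CH:5]#[C:8]Cl`, which bears C5 and C8. In partner A, N1 stands between C3 and C6, with a positive formal charge on N1 and a negative one on C3. C6 bears the ethyl group. In partner B, C5 bears the hydrogen and C8 bears the chlorine. Two bonds form, C6-C8 and C3-C5. The bond C8-C5 is drawn triple in partner B and double in the product, and the bond C6-N1 is drawn triple in partner A and double in the product. The product is a five-membered ring, and its drawing has no formal charges.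

Which end should meet which? The forecaster pictured the ylide as one of the most electron-rich dipoles. The forecaster reasoned, probably mistakenly, that its occupied frontier density would lie mostly on C3; in a simple nitrile ylide the nitrile carbon, here C6, usually carries at least as much. The forecaster argued that the chlorine should lower the unoccupied orbitals of the alkyne, and that it should polarize the triple bond to make C5 the more electrophilic site. C8 should suit C6 better, the forecaster thought, taking C6 for the electrophilic carbon on that same premise about the ylide. That match should make C3-C5 the shorter of the two forming bonds at the transition state and should leave C6-C8 the longer.

What should the energy and the shape of the transition state be? The forecaster reasoned that the reactivity of the dipole and the energy released on ring closure should decide the height of the barrier above the complex. The forecaster expected the dipole to stay nearly linear and the alkyne to be only slightly bent. The forecaster concluded that the transition state should be early, and that it should resemble the reactants.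

What does the saddle point look like? The calculation locates a transition state with a single imaginary frequency of 291i cm-1. Of the stretching of the two forming bonds in the imaginary mode, C6-C8 makes up 51%, and of the stretching of the two forming bonds in the imaginary mode, C3-C5 makes up 49%.

What are the two distances there? Where the ethyl-bearing carbon meets the chlorine-bearing carbon, the optimised structure has C6-C8 at 2.38 Å at the transition state, and the ring has C6-C8 at 1.48 Å at the product end of the path. The blind forecast of 2.70 Å for C6-C8 at the transition state was 0.32 Å too long.

Where the methylene carbon meets the hydrogen-bearing carbon, the computed structure has C3-C5 at 2.74 Å, and the ring has C3-C5 at 1.50 Å at the product end of the path. The blind forecast of 2.20 Å for C3-C5 at the transition state was 0.54 Å too short.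

How far have the bonds come? Bond orders are Wiberg bond orders in the IAO basis and charges are IAO charges, at B3LYP-D3(BJ)/def2-SVP. The bond order of C6-C8 at the transition state, 0.19, and that of C3-C5, 0.16, are about the same. C6-C8 has covered 18% of the way to its product bond order at the transition state, and C3-C5 has covered 15% of the way to its product bond order. The bonds already present stand at a C8-C5 bond order of 2.65 and a C3-N1 bond order of 1.49. The two forming bonds have made 17% of their change in bond order on average, with a synchronicity of 0.90 at the transition state. The blind forecast that the transition state would be early holds: the transition state is early. C6-C8 and C3-C5 are about equally far along at the transition state, and along the path the bonds change in one stage.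

Does charge pass between the partners by that point? Partner A has given up 0.15 e of charge at the transition state, and partner B has taken up 0.15 e of charge at the transition state. Now the orbitals of the two partners. The gap from the HOMO of partner B to the LUMO of partner A at B3LYP-D3(BJ)/def2-SVP, 7.5 eV, is larger than the gap from the HOMO of partner A to the LUMO of partner B at B3LYP-D3(BJ)/def2-SVP, 6.2 eV.

What does it cost to bring the partners into the geometry of the saddle point? Here the level is ωB97M-V/def2-TZVP//B3LYP-D3(BJ)/def2-SVP in the gas phase, energies are told in electronic energy and a barrier is measured from the complex of the two partners, save where something else is named. The electronic distortion energy of partner A at B3LYP-D3(BJ)/def2-SVP in the gas phase, 6.9 kcal/mol, and that of partner B, 7.0 kcal/mol, are about the same. Against that cost stands an electronic interaction energy of -10.0 kcal/mol between the two distorted partners at the transition state at B3LYP-D3(BJ)/def2-SVP in the gas phase.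

What lies at the far end of the path? The ring closes with a reaction energy of -102.5 kcal/mol at ωB97M-V/def2-TZVP//B3LYP-D3(BJ)/def2-SVP in the gas phase, in electronic energy, between the minima at the two ends of the path.

How high is the step itself? With the saddle point and the minima on both sides kept as optimised at B3LYP-D3(BJ)/def2-SVP, the barrier in electronic energy above the complex of the two partners in the gas phase comes to 7.9 kcal/mol at B3LYP-D3(BJ)/def2-SVP, 7.9 kcal/mol at M06-2X/6-311+G(d,p), 8.8 kcal/mol at M06-2X/def2-TZVP, 6.7 kcal/mol at PBE0-D3(BJ)/def2-TZVP and 9.0 kcal/mol at ωB97M-V/def2-TZVP. The blind forecast of 7.0 kcal/mol for the barrier in electronic energy above the complex of the two partners at ωB97M-V/def2-TZVP//B3LYP-D3(BJ)/def2-SVP in the gas phase was 2.0 kcal/mol too low, which counts as a hit.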